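In `C[C@@H:3]1[CH2:1][c:7]2[cH:4][cH:9][cH:8][cH:11][c:5]21>>C/[CH:3]=[c:5]1/[c:7](=[CH2:1])[cH:4][cH:9][cH:8][cH:11]1` the bond to be broken is C3-C1, and the bonds to be made are double bonds between atoms already joined to each other, C3-C5 and C7-C1. As drawn, from left to right, this step is an electrocyclic ring opening of a cyclobutene.

The reactant, `C[C@@H:3]1[CH2:1][c:7]2[cH:4][cH:9][cH:8][cH:11][c:5]21`, has two rings: a four-membered ring of C3, C1, C7 and C5 shares the edge C7-C5 with a benzene ring of C7, C4, C9, C8, C11 and C5. The cyclobutene of the class name is this four-membered ring, and its formal double bond is the fusion bond C7-C5, which belongs to the benzene ring as well. C3 and C1 are the two saturated carbons of that ring. C3 is a stereocentre and carries a methyl group and a hydrogen besides its ring bonds to C1 and C5. C1 is a methylene carbon bonded to C3 and C7. C5 and C7 bear no hydrogen, whereas C4, C9, C8 and C11 bear one each. Breaking C3-C1 opens the four-membered ring. C3-C5 rises to a double bond, C7-C1 rises to a double bond, and C7-C5 drops to a single bond. In the six-membered ring C7-C4, C9-C8 and C11-C5 drop to single bonds, while C4-C9 and C8-C11 rise to double bonds. In the product, `[CH2:1]=[c:7]1[cH:4][cH:9][cH:8][cH:11]/[c:5]1=[CH:3]\C`, that ring is no longer a benzene ring; C5 bears an ethylidene group, drawn with its methyl group trans to C7, and C7 bears a terminal methylene group.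

Electronic energies in the gas phase, barriers from the reactant at its lowest located minimum; both levels on geometries from B3LYP-D3(BJ)/def2-SVP. From B3LYP/def2-SVP to B3LYP-D3(BJ)/def2-SVP this step's barrier goes from 40.5 kcal/mol to 39.7 kcal/mol: by -0.8 kcal/mol. Among the 208 steps of its class computed alike the median move is -0.7 kcal/mol; between -1.0 kcal/mol and +0.1 kcal/mol lie eight of ten: this step lies inside that span. Add the class's median to a barrier at B3LYP/def2-SVP: in eight of ten or more of these steps the sum lay within 0.8 kcal/mol of the barrier at B3LYP-D3(BJ)/def2-SVP; on a next step of the class allow for as much. This step's own sum, 39.8 kcal/mol, misses its barrier at B3LYP-D3(BJ)/def2-SVP by 0.1 kcal/mol: within the allowance; without the median added the miss is 0.8 kcal/mol; this step is one of the 208 steps counted.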